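The forecaster thought at once of a methyl group sliding along the edge of a five-membered ring. The reactant is `[n:3]1[n:1][n:9]([CH3:2])[cH:7][cH:4]1`, the product `[N:3]1=[CH:4][C@H:7]([CH3:2])[N:9]=[N:1]1`. The methyl carbon C2 sits on the ring nitrogen N9, and C7 is the ring carbon next to N9. In the product C2 is bonded to C7, which also keeps its hydrogen. So C2-N9 breaks and C2-C7 forms, and the ring itself stays closed.

What should the saddle point look like? The forecaster pictured a bridging arrangement with C2 held partly by N9 and partly by C7. It reasoned that a bridging methyl group would leave both partial bonds long. It expected the forming carbon-carbon contact to be somewhat longer than the breaking carbon-nitrogen contact.

How high should the barrier be? The forecaster reasoned that the product would lose the special stabilisation of the azole ring, and it expected the step to cost energy for that reason. It argued further that a neutral methyl shift would be hard, since the migrating carbon was thought to have no lone pair and no empty orbital to help the bridging. The barrier was therefore expected to lie above the energy cost of the step.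

Where on the path should the saddle point lie? The forecaster reasoned that a step costing so much energy should have a transition state resembling the product. It expected the new bond to be advanced and the old bond to be stretched.

Now the geometry from the calculation. The reacting atoms C2, N9 and C7 form a ring of three atoms at the transition state. The old bond starts as C2-N9 measuring 1.45 Å at the reactant end of the path, and the new one ends as C2-C7 measuring 1.53 Å at the product end of the path. Between these, the calculation gives 1.98 Å for C2-C7 and 1.90 Å for C2-N9 at the transition state.

How far have the two bonds changed at that point? A word on definitions is needed here: charges are IAO charges and bond orders are Wiberg bond orders in the IAO basis, at B3LYP-D3(BJ)/def2-SVP. The calculation gives C2-C7 with a bond order of 0.43 at the transition state and C2-N9 with a bond order of 0.46. Expressed as progress, C2-C7 has made 43% of its change in bond order, and C2-N9 has made 54% of its change in bond order. On average, the two forming and breaking bonds have made 49% of their change in bond order on average. The calculation also gives a synchronicity of 0.89 at the transition state, and along the path the bonds change in one stage.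

What happens to the rest of the ring? At the saddle point the calculation finds N9-N1 with a bond order of 1.39 at the transition state and N3-N1 with a bond order of 1.41. On the carbon side it finds C7-C4 with a bond order of 1.34 and C4-N3 with a bond order of 1.48.

Does the migrating carbon carry charge across? The calculation puts -0.28 e on C2 at the reactant end of the path and -0.25 e on C2 at the transition state. For the nitrogen it leaves, the values are 0.04 e on N9 at the reactant end of the path and -0.14 e on N9 at the transition state.

Then the energies, with their convention: what follows is electronic energy at M06-2X/def2-TZVP on geometries from B3LYP-D3(BJ)/def2-SVP in the gas phase wherever nothing else is named, with each barrier counted from the minimum at the reactant end of the path. The climb to the bridged structure comes out of the calculation as a 68.7 kcal/mol barrier in electronic energy above the minimum at the reactant end of the path at M06-2X/def2-TZVP//B3LYP-D3(BJ)/def2-SVP in the gas phase. For the step from end to end the calculation gives a reaction energy of 23.4 kcal/mol in electronic energy between the minima at the two ends of the path at M06-2X/def2-TZVP//B3LYP-D3(BJ)/def2-SVP in the gas phase.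

The guesses can now be taken one at a time. On the height of the climb, the blind forecast of 67.0 kcal/mol for the barrier in electronic energy above the minimum at the reactant end of the path at M06-2X/def2-TZVP//B3LYP-D3(BJ)/def2-SVP in the gas phase came out 1.7 kcal/mol too low, which counts as a hit. On the new bond, the blind forecast of 2.05 Å for C2-C7 at the transition state came out 0.07 Å too long, which counts as a hit. On the old bond, the forecast of 1.95 Å for C2-N9 came out 0.05 Å too long, which counts as a hit. On the place of the saddle point along the path, the blind forecast that the transition state would be late does not hold: this is a central transition state.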